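The forecaster saw the structures of the two ketenes and of the ring they give, the bonds that change, the level and the medium, and no number of the calculation. The step drawn here, read from left to right, is a [2+2] cycloaddition of two ketenes to a cyclobutane-1,3-dione. Partner A is `[CH2:6]=[C:5]=O`, which bears C5 and C6, and partner B is `CS[CH:9]=[C:3]=O`, which bears C3 and C9. The methylthio group stands on C9. In the product, C5 and C3 are the two carbonyl carbons of a four-membered ring, and C6 and C9 lie between them. Two bonds form, C6-C3 and C5-C9, while C6-C5 and C9-C3 each drop to a single bond.

The forecaster reasoned that the central carbons C5 and C3 would be the electrophilic sites and the terminal carbons C6 and C9 the nucleophilic ones. The forecaster argued, mistakenly, that the sulfur lone pair would raise the electron density at C9 and make it the better nucleophile of the two; that lone pair in fact pushes π density to the far carbon, C3. On the forecaster's premise, the C5-C9 bond should form first and should be a genuine partial bond at the transition state. C6 was expected to become nucleophilic only once that bond had pushed electron density onto partner A, and C6-C3 should therefore still be long at that point. The forecaster reasoned that bending both cumulenes would cost energy and that the sulfur on the attacking carbon should lower the barrier by stabilizing the charge separation along the path. The forecaster concluded that a transition state with one bond largely made and the other hardly started would be central overall.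

The saddle point of the calculation has a single imaginary frequency of 174i cm-1. Its geometry comes first. The optimised structure has C5-C9 at 2.78 Å at the transition state, and the forecast of 1.80 Å for C5-C9 came out 0.98 Å too short. The calculation then places C6-C3 at 1.73 Å. The forecast of 2.70 Å for C6-C3 came out 0.97 Å too long.

How far have the bonds come at the saddle point? By bond order is meant the Wiberg bond order in the IAO basis, by charge the IAO charge, at B3LYP-D3(BJ)/def2-SVP. The two new contacts carry a bond order of 0.64 for C6-C3 at the transition state and a bond order of 0.12 for C5-C9. Inside the two partners the computed structure has a bond order of 1.28 for C6-C5 and a bond order of 1.44 for C9-C3. C6-C3 has covered 67% of the way to its product bond order, while C5-C9 has covered 12% of the way to its product bond order. On average the two forming bonds stand at 40% of their change in bond order. The blind forecast that the transition state would be central does not hold: the transition state is early.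

The energies remain. The level is ωB97X-D/def2-TZVP//B3LYP-D3(BJ)/def2-SVP in the gas phase and the energies are given in electronic energy, unless something else is named; a barrier is counted from the separated molecules. Bending the two partners into their saddle-point shapes is the first item: the electronic distortion energy of partner A at B3LYP-D3(BJ)/def2-SVP in the gas phase, 7.5 kcal/mol, is smaller than that of partner B, 26.9 kcal/mol. Set against it stands an electronic interaction energy of -21.2 kcal/mol between the two distorted partners at the transition state at B3LYP-D3(BJ)/def2-SVP in the gas phase. On the orbital side, the gap from the HOMO of partner A to the LUMO of partner B at B3LYP-D3(BJ)/def2-SVP, 5.3 eV, and the gap from the HOMO of partner B to the LUMO of partner A at B3LYP-D3(BJ)/def2-SVP, 5.4 eV, are about the same. For the whole step the calculation gives a reaction energy of -22.7 kcal/mol in electronic energy between the separate, relaxed molecules of the two sides at ωB97X-D/def2-TZVP//B3LYP-D3(BJ)/def2-SVP in the gas phase. The climb to the saddle point comes out as a barrier of 13.1 kcal/mol in electronic energy above the separated molecules at B3LYP-D3(BJ)/def2-SVP in the gas phase. The second figure for the same climb is a barrier of 18.6 kcal/mol in electronic energy above the separated molecules at ωB97X-D/def2-TZVP//B3LYP-D3(BJ)/def2-SVP in the gas phase. The blind forecast of 20.0 kcal/mol for the barrier in electronic energy above the separated molecules at ωB97X-D/def2-TZVP//B3LYP-D3(BJ)/def2-SVP in the gas phase came out 1.4 kcal/mol too high, which counts as a hit.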